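`COC/[CH:2]=[CH:6]/[CH2:8][B:3]1OCCO1`

B3-C2 forms and B3-C8 breaks in this reaction: `COC/[CH:2]=[CH:6]/[CH2:8][B:3]1OCCO1>>COC[C@@H:2]([CH:6]=[CH2:8])[B:3]1OCCO1`. As drawn, from left to right, this step is a 1,3-borotropic shift of an allylboron compound. The reactant is an open chain of three carbons, C2, C6 and C8, with the double bond between C2 and C6, drawn trans. C8 is a methylene carbon and carries the boron atom B3. C2 carries one hydrogen and a methoxymethyl group, and C6 carries one hydrogen. B3 has two oxygens as its other partners, and a two-carbon bridge links them. That dioxaborolane ring has five members. On the product side, B3-C2 is the new bond and B3-C8 is lost. C6-C2 drops to a single bond and C8-C6 rises to a double bond. C8 is now the methylene end of a vinyl group that also holds C6. C2 now holds four different partners: hydrogen, the methoxymethyl group, the vinyl group and B3. It is a stereocentre, drawn as one configuration. By reaction energy is meant the difference between the reactant and the product, each at its lowest located minimum; all energies are electronic energies in the gas phase; one set of geometries, optimised at B3LYP-D3(BJ)/def2-SVP, serves both levels. For this step the calculation gives a reaction energy of 1.3 kcal/mol at B3LYP/def2-SVP and of 0.9 kcal/mol at B3LYP-D3(BJ)/def2-SVP; the shift is -0.4 kcal/mol. In this class, with 211 steps counted, the median shift is -1.9 kcal/mol and eight of ten fall between -2.9 kcal/mol and -0.8 kcal/mol; this step is among those counted and lies over that span. Given a further step of the class, the estimate of the reaction energy at B3LYP-D3(BJ)/def2-SVP is the value at B3LYP/def2-SVP less 1.9 kcal/mol, allowing 1.1 kcal/mol, as far as that span reaches from the median; such a margin covers the move from one level to the other and says nothing of the error left at the second. For this step the rule yields 1.3 kcal/mol less 1.9 kcal/mol, that is -0.6 kcal/mol; the calculation at B3LYP-D3(BJ)/def2-SVP has 0.9 kcal/mol; the difference, 1.5 kcal/mol, is outside the margin.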